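`Fc1ccc([N:1]=[N+:9]=[N-:4])cc1.c1ccc(C[C:8]#[CH:2])nc1`

In the drawing, the azide nitrogen N1 carries a fluorophenyl ring, with the fluorine para to N1, and the nitrogen chain runs from N1 through N9 to the terminal nitrogen N4. The partner is a terminal alkyne: C2 bears only its hydrogen, while C8 bears a methylene group that leads to a pyridine ring, joined at the carbon next to the ring nitrogen. The reaction as drawn is `Fc1ccc([N:1]=[N+:9]=[N-:4])cc1.c1ccc(C[C:8]#[CH:2])nc1>>Fc1ccc(-[n:1]2[n:9][n:4][c:8](Cc3ccccn3)[cH:2]2)cc1`. The step drawn here, read from left to right, is a 1,3-dipolar cycloaddition of an azide to an alkyne. Two bonds form, N1-C2 and N4-C8. The product holds a new five-membered ring with three nitrogen atoms in a row. In that ring N1 keeps the fluorophenyl group and C8 keeps the methylene group, with C2 lying between them.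

What should the climb cost? The forecaster reasoned that no catalyst was present. It reasoned that the alkyne was neither conjugated nor electron poor, and it thought the fluorophenyl group would tune the azide only modestly. The forecaster concluded that the barrier would lie in the range usual for uncatalysed additions of aryl azides to unactivated terminal alkynes. The forecaster expected a strongly exothermic step, since a carbon-carbon triple bond and a cumulated azide would become a ring with two new bonds. It thought the lost nitrogen-nitrogen pi bonding would take a little back.

Now the numbers, and first their convention: unless something else is named, barriers are counted from the separated molecules and given in electronic energy, in the gas phase, at ωB97M-V/def2-TZVP//B3LYP-D3(BJ)/def2-SVP. The calculation gives a barrier of 20.6 kcal/mol in electronic energy above the separated molecules at ωB97M-V/def2-TZVP//B3LYP-D3(BJ)/def2-SVP in the gas phase. The blind forecast of 27.0 kcal/mol for the barrier in electronic energy above the separated molecules at ωB97M-V/def2-TZVP//B3LYP-D3(BJ)/def2-SVP in the gas phase lies 6.4 kcal/mol over the calculated value.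

For the same saddle point the calculation also has a barrier of 25.8 kcal/mol in electronic energy above the complex of the two partners at ωB97M-V/def2-TZVP//B3LYP-D3(BJ)/def2-SVP in the gas phase. Counted from the complex of the two partners the barrier in electronic energy at B3LYP-D3(BJ)/def2-SVP in the gas phase is 6.8 kcal/mol higher than counted from the separated molecules. The depth of the complex is no sharp number here: in a double-zeta basis close partners borrow each other's basis functions, and that lowers both the complex and the transition state by a few kcal/mol against the separated molecules.

The next thing to vary is the level of theory, with the geometries kept fixed. The barrier in electronic energy above the separated molecules in the gas phase, always with the saddle point and the minima on both sides as optimised at B3LYP-D3(BJ)/def2-SVP, comes to 15.0 kcal/mol at B3LYP-D3(BJ)/def2-SVP, 18.2 kcal/mol at B3LYP-D3(BJ)/def2-TZVP, 20.5 kcal/mol at ωB97X-D/6-311+G(d,p) and 20.6 kcal/mol at ωB97M-V/def2-TZVP. Two of these differences can be stated on their own. With B3LYP-D3(BJ)/def2-SVP as the reference, B3LYP-D3(BJ)/def2-TZVP//B3LYP-D3(BJ)/def2-SVP gives a barrier, counted from the separated molecules, that is 3.2 kcal/mol higher, in electronic energy in the gas phase. With B3LYP-D3(BJ)/def2-SVP as the reference, ωB97X-D/6-311+G(d,p)//B3LYP-D3(BJ)/def2-SVP gives a barrier, counted from the separated molecules, that is 5.5 kcal/mol higher, in electronic energy in the gas phase.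

The path ends at the product. The step shows a reaction energy of -67.6 kcal/mol in electronic energy between the minima at the two ends of the path at ωB97M-V/def2-TZVP//B3LYP-D3(BJ)/def2-SVP in the gas phase. Beside it stands a reaction energy of -65.9 kcal/mol in electronic energy between the minima at the two ends of the path at B3LYP-D3(BJ)/def2-SVP in the gas phase. Last comes a reaction energy of -72.8 kcal/mol in electronic energy between the separate, relaxed molecules of the two sides at ωB97M-V/def2-TZVP//B3LYP-D3(BJ)/def2-SVP in the gas phase. The blind forecast of -60.0 kcal/mol for the reaction energy in electronic energy between the separate, relaxed molecules of the two sides at ωB97M-V/def2-TZVP//B3LYP-D3(BJ)/def2-SVP in the gas phase lies 12.8 kcal/mol over the calculated value.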